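In `C[C:8](C)=[N:6]O[C:1](=O)[NH2:9]>>C[C:8](C)([N:6]1O[C:1]1=O)[NH2:9]` the bonds to be made are C8-N9 and C1-N6, and the bond to be broken is C1-N9. In this step, as in every member of its class, two carbon-nitrogen bonds form, a carbon-nitrogen bond breaks and a carbon-nitrogen double bond becomes a single bond; the members are steps that start from one molecule, all from a public data set and recomputed here. In the steps of one class the same bonds change and the same ones share an atom; the members have at most 10 non-hydrogen atoms. The reactant is a carbamate ester of acetone oxime, an open chain with no ring, and the product is an isomer of it; neither carries a formal charge. C8 is the oxime carbon: it bears two methyl groups and a double bond to N6. N6 carries no hydrogen and is joined through a bridging oxygen to C1, the carbonyl carbon. C1 bears that bridging oxygen, a carbonyl oxygen and the amino nitrogen N9, which has two hydrogens. The amino group changes its carbon: C1-N9 breaks and C8-N9 forms. In the same step C8-N6 drops to a single bond and the new bond C1-N6 forms. At the saddle point the reacting atoms C1, N6, C8 and N9 form a ring of four atoms. What is new in the product is a three-membered ring of N6, the bridging oxygen and C1. C1 is now a ring carbon bearing the carbonyl oxygen, C8 now bears the amino group beside its two methyl groups and N6, and N6 has three single bonds. The two barriers are taken from the minimum at the reactant end of the path; one level serves throughout, B3LYP-D3(BJ)/def2-SVP in the gas phase, for geometries and harmonic frequencies too; in this class one molecule passes through the saddle point. Zero-point energy is what a molecule's vibrations keep at absolute zero; a barrier takes in its change from starting point to saddle point. This step's barrier goes from 68.0 kcal/mol in electronic energy to 67.6 kcal/mol with zero-point energy: by -0.4 kcal/mol. Four in five of 97 counted steps of the class show a correction from -3.4 kcal/mol to -1.0 kcal/mol, median -1.9 kcal/mol; this step's correction lies over that range. The rule to carry over: electronic barrier less 1.9 kcal/mol gives the barrier with zero-point energy, within 1.5 kcal/mol for at least four in five counted steps. On this step the rule predicts 66.1 kcal/mol, the calculation finds 67.6 kcal/mol, 1.5 kcal/mol away, inside the margin; the margin is the greater distance from the median to an end of the range, so a step past the end nearer the median may still fall inside it.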